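Which bonds change in the step `C[C:3](=[C:7](O)O)[C@@H:9](C)[NH2:8]>>C/[C:3]([C:7](O)(O)[NH2:8])=[CH:9]/C`, and what barrier does the step have in each of two kinds of calculation? The bond C7-N8 has to form and the bond C9-N8 has to break, while C7-C3 drops to a single bond and C9-C3 rises to a double bond. Its class: steps of two public data sets, computed anew, in which bonds between the same elements form, break and change their order in the same pattern. The reactant `C[C:3](=[C:7](O)O)[C@@H:9](C)[NH2:8]` is a neutral open chain with no formal charge drawn. C7 carries two hydroxyl groups and is joined to C3 by the drawn double bond, so both oxygens stand on the same alkene carbon. C3 carries a methyl group and links C7 to C9. C9 is the drawn stereocentre: it bears one hydrogen, a methyl group and the amino group, whose nitrogen is N8. The three carbons C7, C3 and C9 are the frame of the step, with N8 on one end of it as drawn and on the other end in the product, so the amino group shifts from C9 to C7 across C3. The two hydrogens on N8 stay there, the hydroxyl groups and the two methyl groups keep their carbons, and no hydrogen changes its place. At the saddle point the reacting atoms C3, C7, C9 and N8 form a ring of four atoms. The product `C/[CH:9]=[C:3](/C)[C:7]([NH2:8])(O)O` is new in two places: C7 is a saturated carbon bearing N8 and both hydroxyl groups, and C9, with its hydrogen and methyl group, is an alkene carbon, drawn with the two methyl groups trans across the double bond to C3. No stereocentre is drawn in the product. Counted from the minimum at the reactant end of the path: electronic energies, gas phase, geometries from B3LYP-D3(BJ)/def2-SVP throughout. 66.0 kcal/mol at B3LYP/def2-SVP, 65.6 kcal/mol at B3LYP-D3(BJ)/def2-SVP: this step's barrier moves by -0.4 kcal/mol between the two. Eight of ten of the 181 steps of its class computed alike show a move between -1.1 kcal/mol and +0.1 kcal/mol, with a median of -0.4 kcal/mol: this step lies inside that span. Between B3LYP/def2-SVP and B3LYP-D3(BJ)/def2-SVP the class's median move is small, -0.4 kcal/mol: on a next step of this class computed alike it is the allowance that counts: 0.7 kcal/mol around the barrier at B3LYP/def2-SVP with the median added, as in eight of ten or more of these steps. On this step itself 66.0 kcal/mol with the median added gives 65.6 kcal/mol, 0.0 kcal/mol from the 65.6 kcal/mol at B3LYP-D3(BJ)/def2-SVP: within that allowance; without the median added the miss is 0.4 kcal/mol; this step is one of the 181 steps counted.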